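`C[C:9](=[O:8])[CH:3]=[C:10]=[O:1].FC(F)(F)[C:6]#[CH:2]>>C[c:9]1[o:8][cH:2][c:6](C(F)(F)F)[c:10](=[O:1])[cH:3]1`

`C[C:9](=[O:8])[CH:3]=[C:10]=[O:1].c1csc([C:6]#[CH:2])c1>>C[c:9]1[o:8][cH:2][c:6](-c2cccs2)[c:10](=[O:1])[cH:3]1`

One class holds both reactions shown: taken from left to right as drawn, either one is a [4+2] cycloaddition of an alpha-oxoketene with an alkyne to a 4H-pyran-4-one.

The trifluoromethyl member and the 2-thienyl member have the same first molecule on the left-hand side: the alpha-oxoketene, in which C9 bears a methyl group and a double bond to O8, and C3 links C9 to C10, the ketene carbon with O1 on it. The second molecule on the left-hand side of each is a terminal alkyne, with the triple bond C2-C6 and a hydrogen on C2. The right-hand side of each is one molecule, a six-membered ring that runs O8, C2, C6, C10, C3, C9 and back to O8. Two bonds form, O8-C2 and C10-C6, and these close the ring. No pair of bonded atoms is parted. O8-C9 drops to a single bond, C3-C10 drops to a single bond, and C9-C3 rises to a double bond. C2-C6, triple on the left, is double on the right. The one group that is changed is the substituent on C6: the trifluoromethyl group in the trifluoromethyl member, the 2-thienyl group in the 2-thienyl member. On each side it stands directly on C6, an atom whose bonds change, with C2 on one side of C6 and, on the right-hand side, C10 on the other.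

The reaction energies compared come from the single level B3LYP-D3(BJ)/def2-SVP, for the gas phase; structures are not part of the comparison: reactants and products are those of B3LYP-D3(BJ)/def2-SVP, and so are the harmonic frequencies; lower means further towards the negative; at 1.0 kcal/mol or less apart, two reaction energies are too close to call; a reaction energy is, for both members, the difference between the separate, relaxed molecules of the two sides, left-hand side subtracted from right-hand side; each free energy is that of ideal gases at 1 atm and 298.15 K; a product that is one molecule has less free motion than the two reactants had, and only the free energy counts that loss of entropy.

The reaction energies in electronic energy are -68.6 kcal/mol (the trifluoromethyl member) and -63.3 kcal/mol (the 2-thienyl member): the trifluoromethyl member is lower in reaction energy by 5.3 kcal/mol.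

In free energy the reaction energy of the trifluoromethyl member is -49.2 kcal/mol and that of the 2-thienyl member -43.9 kcal/mol: the trifluoromethyl member is lower in reaction energy by 5.3 kcal/mol.

The difference, the 2-thienyl member's reaction energy less the trifluoromethyl member's, is itself a reaction energy: that of a formal exchange, the 2-thienyl member's reaction run forwards and the trifluoromethyl member's run backwards.

On going from electronic energy to free energy the reaction energy of the trifluoromethyl member shifts by +19.4 kcal/mol, the one of the 2-thienyl member by +19.4 kcal/mol; the difference is +5.3 kcal/mol both times: unchanged to the tenth.

The count for this class covers 333 pairs built from 229 reactions: by size, reaction energies shift by 18.8 kcal/mol in the median and differences change by 0.5 kcal/mol; eight in ten differences change by no more than 1.1 kcal/mol; 217 pairs can be ranked in electronic energy, and in free energy the ranking is unchanged in 201, reversed in none and lost, as too close, in 16; this pair is part of that count.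

In the case of one more pair from this class, estimate the difference in free energy by the one in electronic energy; eight times out of ten the two lie within 1.1 kcal/mol; the ranking is kept in 201 of 217 ranked pairs; single reaction energies are shifted at least twice as much, 18.8 kcal/mol against 0.5 kcal/mol in the median; the counts compare one setting with the other and give no verdict on the harmonic treatment.

In this pair the difference is the same to the tenth at both settings, within the rule's 1.1 kcal/mol; in electronic energy as in free energy, the lower reaction energy belongs to the trifluoromethyl member.

How often such an estimate holds was counted on some computed cases of the class; for further cases it may hold less often.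

With the geometries unchanged, a better level, ωB97M-V/def2-TZVP, gives electronic reaction energies of -61.8 kcal/mol for the trifluoromethyl member and -55.7 kcal/mol for the 2-thienyl member.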